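The reactant end of the path holds two separate molecules, and the change they undergo is written in one line: `CC/[CH:5]=[N+:8](/C)[O-:7].FC[C:3]#[CH:9]>>CC[C@@H:5]1[N:8](C)[O:7][CH:9]=[C:3]1CF`. The step drawn here, read from left to right, is a 1,3-dipolar cycloaddition of a nitrone to an alkyne.

Take the left side atom by atom. In the nitrone, C5 carries an ethyl group and a hydrogen and is joined by a double bond to N8. N8 carries a methyl group and a formal positive charge, and it is also bonded to O7, which carries a formal negative charge. In the alkyne, C3 and C9 are joined by a triple bond. C3 carries the fluoromethyl group, and C9 carries a hydrogen.

Now the right side. The atoms C5, N8, O7, C9 and C3 make up a five-membered ring, and the formal charges are gone. Two bonds form: C5-C3 joins the ethyl-bearing carbon to the alkyne carbon with the fluoromethyl group, and O7-C9 joins the oxygen to the alkyne carbon with the hydrogen. C5-N8 drops to a single bond. C3-C9 is drawn as a double bond in the ring. N8 keeps its methyl group, and C5 keeps its ethyl group and its hydrogen.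

Following this path takes two conventions. Unless something else is named, an energy here is an electronic energy at B3LYP-D3(BJ)/def2-SVP in the gas phase and a barrier is counted from the complex of the two partners. The bond orders are of Wiberg's kind, in the IAO basis. The atoms to watch are C5 and C3 on one side of the ring, O7 and C9 on the other. 3% into the stretch of the path in which the bonds change, the electronic energy at B3LYP-D3(BJ)/def2-SVP in the gas phase stands at 6.1 kcal/mol above the complex of the two partners; C5-C3 is 2.71 Å long (bond order 0.05), O7-C9 is 2.43 Å long (0.09).

Where does the transition state lie? The transition state lies at 41% of the stretch of the path in which the bonds change.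

How high is the barrier at that saddle point? The calculation gives a barrier of 13.6 kcal/mol above the complex of the two partners, in electronic energy at B3LYP-D3(BJ)/def2-SVP in the gas phase. Beside it stands a barrier of 16.7 kcal/mol above the complex of the two partners, in electronic energy at ωB97M-V/def2-TZVP//B3LYP-D3(BJ)/def2-SVP in the gas phase.

How far have the two forming bonds come at the saddle point? The two forming bonds have made 30% of their change in bond order at the transition state, on average: by that measure (under 40% early, over 60% late) it is early; where it lies on the way, in per cent of the stretch, is another measure.

And which of C5-C3 and O7-C9 has come further there? At the transition state, O7-C9 and C5-C3 are about equally far along.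

Do these two bonds change together along the path, or one after the other? Along the path C5-C3 and O7-C9 change together. The path has a single stage.

The atoms C5, C3, O7 and C9 come up once more, now with the ring nearly drawn in full view of its bonds. 98% into the stretch of the path in which the bonds change, the electronic energy at B3LYP-D3(BJ)/def2-SVP in the gas phase stands at 33.1 kcal/mol below the complex of the two partners; C5-C3 is 1.59 Å long (bond order 0.94), O7-C9 is 1.42 Å long (1.01). From the point at 98% of that stretch the energy has 10.6 kcal/mol yet to fall to the minimum at the product end of the path. The calculated balance of the whole step is a -43.7 kcal/mol reaction energy between the minima at the two ends of the path, in electronic energy at B3LYP-D3(BJ)/def2-SVP in the gas phase.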